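A: Here is the step. `Cc1cc2n(c(=S)c1C#N)CCC[C:3](=[O:6])C2.[IrH+:4]<-1<-2<-3<-45(<-[NH2:7]CC[N:5]5S(=O)(=O)c5ccc(C)cc5)<-[cH]5[cH-]4[cH]3[cH]2[cH]15>>Cc1cc2n(c(=S)c1C#N)CCC[C@H:3]([OH:6])C2.[Ir+:4]1<-2<-3<-4<-5(<-[cH]6[cH]2[cH]3[cH-]5[cH]46)[NH:7]CC[N:5]1S(c1ccc(cc1)C)(=O)=O`

B: A neural network potential named OrbMol v2 supplied the energies and coordinates.

A: Walk it from the methyl group on the pyridine-thione ring to the metal.

B: Pass the cyano group and the thione sulfur to reach the ring nitrogen, then follow three methylene groups to C3, which carries O6 as a ketone inside a seven-membered ring. The partner has Ir4, bonded to H4 and to N7, and N7 carries H7. The ligands on Ir4 at the start include cyclopentadienyl and a tosylated ethylenediamine. The charges drawn on the metal and on its ring cancel, and the complex is neutral. At the start and at the end the two molecules form a single complex.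

A: In kind, the step is a transfer of two hydrogens, one from iridium and one from nitrogen, to a carbonyl group.

B: In the drawing C3-H4 and O6-H7 form while Ir4-H4 and N7-H7 break.

A: The forecaster had the drawing, the kind of step, the method and a note on the starting form, and no number. The forecaster took the metal for a saturated hydride under a strongly donating, uncrowded ring, with the tosyl group on N5 making the hydride a little less eager to leave while easing the amido product. It thought the acidic proton on N7 would hydrogen bond to O6 and hold the ketone over the hydride. The forecaster judged C3 moderately electrophilic, and it reasoned that the seven-membered ring paid little for going tetrahedral and that the electron-poor pyridine-thione pulled mildly through the methylene. It pictured one concerted, asynchronous six-membered transfer, with H4 ahead and H7 following. Weighing iridium's firm hold on hydride against the absence of any support for charge separation, it settled on a moderate barrier. The forecaster reasoned that pi donation from the amido nitrogen and an alcohol still held to N7 made the exchange slightly downhill. It saw the metal-hydride bond stretched modestly at the transition state.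

B: OrbMol v2 was fitted to ωB97M-V/def2-TZVPD; a small network trained at that level on similar steps corrected the electronic energies.

A: And the energies?

B: The zero is the starting form, with gas-phase electronic energy. The step climbs over an activation barrier of 25.6 kcal/mol. The barrier counts from a single arrangement and conformer of the partners, and a lower one may exist. On the barrier the forecaster offered 11.0 kcal/mol, which is 14.6 kcal/mol too low. The step ends 9.4 kcal/mol above its start, with a return barrier of 16.2 kcal/mol. For the end minus the start the forecast came to -3.0 kcal/mol, 12.4 kcal/mol too low.

A: How far had H4 travelled?

B: Ir4-H4 is 1.59 Å in the reactant form and 1.91 Å at the transition state. On Ir4-H4 at the transition state the forecaster named 1.74 Å, which is 0.17 Å too short. C3-H4 passes from 1.23 Å at the saddle point to 1.10 Å in the product form. For C3-H4 in the transition structure the forecast was 1.55 Å, 0.32 Å too long.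

A: And H7?

B: N7-H7 is 1.02 Å in the reactant form and 1.20 Å at the saddle point. O6-H7 is 0.97 Å in the product form. At the saddle point the hydride lies nearer to carbon than to the metal but still bridges both, and the proton is on the move.

A: What about the heavy atoms?

B: O6-C3 runs from 1.21 Å through 1.33 Å in the transition state to 1.42 Å. Ir4-N7 stands at 2.07 Å at the transition state, against 2.14 Å in the reactant form and 1.94 Å in the product form. Ir4-N5 goes from 2.08 Å in the reactant form to 2.06 Å in the transition state and to 2.01 Å in the product form.

A: And the angles?

B: The angle Ir4-H4-C3 measures 150° in the transition state. At the saddle point the angle N7-H7-O6 comes to 167°.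

A: Anything still open?

B: No length is given for O6-H7 at the transition state, where the method is less sure. Electronic energies contain no zero-point energy, while a hydrogen moves in this step.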